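How high is the barrier of the step `COC[C:6](=[O:7])[N:3](C)[SiH3:5]>>COC/[C:6]([O:7][SiH3:5])=[N:3]\C`, and where does this step stand in its class? The bond Si5-O7 has to be made and the bond Si5-N3 has to be broken. The step drawn here, read from left to right, is a 1,3-shift of a silyl group from nitrogen to oxygen. The reactant is a tertiary amide: N3 carries a methyl group and the silyl group, whose silicon Si5 bears three hydrogens, and the carbonyl carbon C6, double-bonded to O7, carries a methoxymethyl group. O7 lies three bonds from Si5 along the chain Si5, N3, C6, O7. The product is a silyl imidate: O7 now bears the silyl group, N3-C6 rises to a double bond, and C6-O7 drops to a single bond. Electronic energies in the gas phase, barriers from the reactant at its lowest located minimum; both levels on geometries from B3LYP-D3(BJ)/def2-SVP. -0.7 kcal/mol: by so much this step's barrier moves from B3LYP-D3(BJ)/def2-SVP, 16.2 kcal/mol, to B3LYP-D3(BJ)/def2-TZVP, 15.5 kcal/mol. In its class, 185 steps computed alike, the same change comes to -0.5 kcal/mol in the median and to between -0.9 kcal/mol and -0.2 kcal/mol in eight of ten: this step lies inside that span. What carries over to a next step computed alike is the barrier at B3LYP-D3(BJ)/def2-SVP plus the class's median, with an allowance of 0.4 kcal/mol, as an estimate of the barrier at B3LYP-D3(BJ)/def2-TZVP: eight of ten or more of the counted steps lay inside. With nothing added this step's barriers at B3LYP-D3(BJ)/def2-SVP and at B3LYP-D3(BJ)/def2-TZVP lie 0.7 kcal/mol apart; adding the median gives 15.7 kcal/mol and leaves 0.2 kcal/mol: within the allowance. This step is itself among the 185 steps counted.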